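`c1ccc(/[CH:8]=[CH:1]/[O:4][CH2:7][C:6]#[CH:2])nc1>>c1ccc([C@@H:8]([CH:2]=[C:6]=[CH2:7])[CH:1]=[O:4])nc1`

`CCOC(=O)/[CH:8]=[CH:1]/[O:4][CH2:7][C:6]#[CH:2]>>CCOC(=O)[C@H:8]([CH:2]=[C:6]=[CH2:7])[CH:1]=[O:4]`

Taken from left to right as drawn, the one reaction is a propargyl Claisen-type [3,3]-sigmatropic rearrangement to an allene and so is the other.

Both reactions share one labelled chain, C8, C1, O4, C7, C6, C2, and the same changes of bonds along it. On the left-hand side of each stands a single molecule, an enol ether: C8 and C1 are joined by a double bond, O4 links C1 to the methylene carbon C7, and C7 carries the alkyne unit C6-C2, with a terminal hydrogen on C2. On the right-hand side of each stands again a single molecule, an aldehyde with C1 and O4 as its carbonyl group, and with the allene chain C2, C6, C7 attached at C8. The right-hand side has one new bond, C8-C2, and the bond O4-C7 is gone. C1-O4 rises to a double bond, C7-C6 rises to a double bond, C8-C1 drops to a single bond, and C6-C2, triple on the left, is double on the right. The one group that is changed is the substituent on C8: the 2-pyridyl member carries a pyridine ring, bound through the ring carbon next to nitrogen, and the ethoxycarbonyl member carries an ethyl ester, bound through its carbonyl carbon. On both sides this group stands directly on C8, an atom whose bonds change; on the right C8 also bears C1, C2 and one hydrogen.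

The structures of reactants and products were optimised once, at B3LYP-D3(BJ)/def2-SVP, and both levels use them; two reaction energies within 1.0 kcal/mol of each other are too close to call; otherwise the more negative one is named as the lower; for both members the reaction energy is taken between the reactant and the product, each at its lowest located minimum, right-hand side less left-hand side; neither the kind of energy nor the medium changes: each number is an electronic reaction energy in the gas phase. The 2-pyridyl member has a reaction energy of -18.5 kcal/mol at B3LYP-D3(BJ)/def2-SVP, the ethoxycarbonyl member one of -15.9 kcal/mol: a difference of 2.6 kcal/mol, and the 2-pyridyl member lies lower. At B3LYP-D3(BJ)/def2-TZVP the 2-pyridyl member shows a reaction energy of -19.1 kcal/mol, the ethoxycarbonyl member one of -16.2 kcal/mol; the 2-pyridyl member's reaction energy is the lower of the two, by 2.9 kcal/mol. Run the ethoxycarbonyl member's reaction forwards and the 2-pyridyl member's backwards, on paper: the energy of that exchange is the ethoxycarbonyl member's reaction energy less the 2-pyridyl member's. Between B3LYP-D3(BJ)/def2-SVP and B3LYP-D3(BJ)/def2-TZVP the shifts in reaction energy are -0.6 kcal/mol for the 2-pyridyl member, -0.3 kcal/mol for the ethoxycarbonyl member; the difference between the two changes by 0.3 kcal/mol, from +2.6 kcal/mol to +2.9 kcal/mol. For this class the count runs over 79 pairs, which draw on 54 reactions: a reaction energy shifts by 0.3 kcal/mol in the median, a difference by 0.4 kcal/mol (sizes only); eight in ten differences change by 0.9 kcal/mol at most; 69 pairs can be ranked at B3LYP-D3(BJ)/def2-SVP, and at B3LYP-D3(BJ)/def2-TZVP the ranking is unchanged in 65, reversed in none and lost, as too close, in 4; that count includes this pair. For a pair of the class that was not counted, carry the difference at B3LYP-D3(BJ)/def2-SVP over unchanged; eight times out of ten the difference at B3LYP-D3(BJ)/def2-TZVP lies within 0.9 kcal/mol of that; the ranking is kept in 65 of 69 ranked pairs; in this class one reaction energy alone shifts no more than a difference changes: 0.3 kcal/mol against 0.4 kcal/mol in the median; the counts compare one setting with the other and give no verdict on either level. In this pair the difference changes by 0.3 kcal/mol, within the rule's 0.9 kcal/mol; the ranking is the same both times: the 2-pyridyl member lies lower at B3LYP-D3(BJ)/def2-SVP and at B3LYP-D3(BJ)/def2-TZVP.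

How often such an estimate holds was counted on some computed cases of the class; for further cases it may hold less often.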